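Start from `CC(=O)[N-:8]/[N+:1](C)=[N:9]/C.CO[CH:6]=[CH2:7]>>CO[C@@H:6]1[N:9](C)[N:1](C)[N:8](C(C)=O)[CH2:7]1`: N9-C6 forms, N8-C7 forms, N9-N1 drops to a single bond and C6-C7 drops to a single bond. As drawn, from left to right, this step is a 1,3-dipolar cycloaddition of an azimine to an alkene. What is the azimine on the left? It is an open chain of three nitrogen atoms with N1 in the middle. N1 carries a formal positive charge and a methyl group, N8 carries a formal negative charge and an acetyl group, and N9 carries a methyl group. And its partner? It is an alkene with two different ends: C6 bears a methoxy group and one hydrogen, while C7 is a methylene end. What do you get on the right? You get a saturated ring of five atoms, C6, N9, N1, N8 and C7, with no formal charges. In that ring C6 is a stereocentre, holding the methoxy group and bonded to the methyl-bearing N9, and C7 is a ring methylene bonded to the acetyl-bearing N8. The transition state of this step is endo, and there the reacting atoms form a ring of five. Each barrier stands above the separated molecules; no structure was relaxed in a solvent model: each such model acts on the gas-phase geometries as they are; one level serves throughout, B3LYP-D3(BJ)/def2-SVP, and the energies are electronic. For this step a barrier of 9.1 kcal/mol in the gas phase stands beside one of 13.1 kcal/mol in a conductor-like polarizable continuum model of acetonitrile, and the shift is +4.0 kcal/mol. Looking at all 203 counted steps of this class, a median shift of +4.1 kcal/mol is found, and a span of +1.7 kcal/mol to +6.3 kcal/mol for eight of ten; this step, itself counted, lies within that span. When a further step of the class is taken up, its barrier in the gas phase plus 4.1 kcal/mol stands for the one in the conductor-like model of acetonitrile, the margin being 2.4 kcal/mol, the farthest that the span runs from its median; the margin is on the shift alone, not on how true the continuum model is; at 2.4 kcal/mol the margin is over half of the median's 4.1 kcal/mol: the rule says which way the barrier shifts rather than how far. This step's barrier by the rule is 9.1 kcal/mol plus 4.1 kcal/mol, which is 13.2 kcal/mol, while the conductor-like model of acetonitrile gives 13.1 kcal/mol, so that 0.1 kcal/mol lies between the two, inside the margin; with nothing added the gap would be 4.0 kcal/mol. B3LYP-D3(BJ)/def2-SVP puts this step's gas-phase barrier too low: on the same geometries ωB97M-V/def2-TZVP gives 16.7 kcal/mol.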